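`[CH:2]#[N+:6][S-:4].C/[N:3]=[CH:8]/CC(F)(F)F>>C[N:3]1[CH:2]=[N:6][S:4][C@H:8]1CC(F)(F)F`

`FC(F)(F)[C:2]#[N+:6][S-:4].C/[N:3]=[CH:8]/CC(F)(F)F>>C[N:3]1[C:2](C(F)(F)F)=[N:6][S:4][C@@H:8]1CC(F)(F)F`

The pair shown is made of two reactions of a single class: from left to right as drawn, a 1,3-dipolar cycloaddition of a nitrile sulfide to an imine each time.

The imine on the left-hand side is the same molecule in the hydrogen member and in the trifluoromethyl member. It has a double bond between N3 and C8, a methyl group on N3, and on C8 a hydrogen atom and a methylene group that ends in a trifluoromethyl group of its own. Its partner in each reaction is a nitrile sulfide, the chain C2, N6, S4, with a triple bond between C2 and N6, a formal positive charge on N6 and a formal negative charge on S4. The right-hand side of each reaction is a single neutral molecule with a five-membered ring. Its ring atoms, in order, are N3, C2, N6, S4 and C8. Two bonds form, C2-N3 and S4-C8, and neither has a counterpart on the left-hand side. N3-C8 drops to a single bond. C2-N6, a triple bond on the left, is a double bond on the right. No pair of bonded atoms comes apart entirely. The one group that is changed stands on C2: a hydrogen atom in the hydrogen member, a trifluoromethyl group in the trifluoromethyl member. On the left-hand side, this group sits on the end carbon of the nitrile sulfide, whose other neighbour is N6. On the right-hand side, it sits on the same atom, now a ring carbon between N3 and N6. On both sides, then, it stands directly on an atom whose bonds change.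

Both reaction energies are defined alike: the difference between the separate, relaxed molecules of the two sides, with the left-hand side subtracted; in the solvent model no structure is relaxed again: reactants and products stand as optimised in the gas phase; a difference of 1.0 kcal/mol or less is too close to call; above that, the lower reaction energy is the more negative or less positive one; neither the kind of energy nor the level changes: each number is an electronic reaction energy at B3LYP-D3(BJ)/def2-SVP. The reaction energies in the gas phase are -44.8 kcal/mol (the hydrogen member) and -49.5 kcal/mol (the trifluoromethyl member); the trifluoromethyl member's reaction energy is the lower of the two, by 4.7 kcal/mol. In a conductor-like polarizable continuum model of acetonitrile the reaction energy of the hydrogen member is -42.7 kcal/mol and that of the trifluoromethyl member -49.8 kcal/mol; the trifluoromethyl member's reaction energy is the lower of the two, by 7.1 kcal/mol. On paper, the trifluoromethyl member's reaction forwards and the hydrogen member's backwards add up to an exchange, whose energy is the trifluoromethyl member's reaction energy less the hydrogen member's. On going from the gas phase to the conductor-like model of acetonitrile the reaction energy of the hydrogen member shifts by +2.1 kcal/mol, the one of the trifluoromethyl member by -0.3 kcal/mol: the difference goes from -4.7 kcal/mol to -7.1 kcal/mol, a change of 2.4 kcal/mol. For 67 pairs from 56 reactions of the class, this change of medium shifts a reaction energy by 2.6 kcal/mol and the difference within a pair by 1.8 kcal/mol, median sizes; in eight pairs out of ten the difference changes by at most 2.4 kcal/mol; for the 51 pairs that can be ranked in the gas phase, the ranking in the conductor-like model of acetonitrile is the same in 48, reversed in 1 and too close to call in 2; this pair is part of that count. For one more pair from the class, the difference in the conductor-like model of acetonitrile can be put equal to the one in the gas phase, a rule that is off by 2.4 kcal/mol or less eight times out of ten; the ranking is kept in 48 of 51 ranked pairs; the 1.8 kcal/mol of a difference compares with 2.6 kcal/mol for a reaction energy on its own: larger, though not double; the 2.4 kcal/mol reflects how the differences scatter, not how accurate the continuum model is. For this pair the rule is off by 2.4 kcal/mol, a miss within the 2.4 kcal/mol that covers eight pairs in ten; in the gas phase as in the conductor-like model of acetonitrile, the lower reaction energy belongs to the trifluoromethyl member.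

How often such an estimate holds was counted on some computed cases of the class; for further cases it may hold less often.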